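`[CH:8]#[N+:2][NH-:5].C1CC1[CH:3]=[CH2:6]`

C3 of `[CH2:6]=[CH:3]C1CC1` carries the cyclopropyl group and one hydrogen, while its alkene partner C6 is a bare methylene end. In `[CH:8]#[N+:2][NH-:5]` each of the two ends bears one hydrogen and no other group. C8 is tied to N2 by a triple bond as drawn, N2 carries the formal positive charge, and N5 carries the formal negative charge.

Which end of one molecule meets which end of the other? Two pairings are open, and each one closes a ring of five atoms. On the substituted carbon at nitrogen path, C8-C6 and N5-C3 form. The labelled reaction is `[CH:8]#[N+:2][NH-:5].C1CC1[CH:3]=[CH2:6]>>C1CC1[C@@H:3]1[NH:5][N:2]=[CH:8][CH2:6]1`. Its product, `[CH:8]1=[N:2][NH:5][C@@H:3](C2CC2)[CH2:6]1`, has C3 joined to N5 and to the ring methylene C6, and C6 joined to C8. On the substituted carbon at carbon path, C8-C3 and N5-C6 form. The labelled reaction is `[CH:8]#[N+:2][NH-:5].C1CC1[CH:3]=[CH2:6]>>C1CC1[C@@H:3]1[CH:8]=[N:2][NH:5][CH2:6]1`. Its product, `[CH:8]1=[N:2][NH:5][CH2:6][C@@H:3]1C1CC1`, has C3 joined to C8 and to C6, and C6 joined to N5. On both paths the alkene bond between C3 and C6 drops to a single bond, and the triple bond between C8 and N2 drops to a double bond.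

Which pairing should suit the two molecules? The forecaster reasoned that the cyclopropyl group on C3 would act as a mild electron donor. It expected the occupied orbital of the alkene to carry its larger coefficient on C6. The forecaster thought that C8 would be the electrophilic end of the dipole and that N5 would be its electron-rich end. The forecaster argued that C8 should therefore pair with C6 and N5 with C3. The forecaster judged that the cyclopropyl group would meet less resistance beside the slim nitrogen end than beside the carbon end. The forecaster expected that the substituted carbon at nitrogen path would have the lower barrier. The forecaster reasoned that a mild donor and a weakly polarised dipole should limit the gap to the other path.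

Barriers are counted from the separated molecules; unless something else is named they are given in electronic energy, in the gas phase, at ωB97M-V/def2-TZVP//B3LYP-D3(BJ)/def2-SVP. The blind forecast that the substituted carbon at nitrogen path would have the lower barrier holds: the barrier in electronic energy above the separated molecules at ωB97M-V/def2-TZVP//B3LYP-D3(BJ)/def2-SVP in the gas phase on the substituted carbon at carbon path, 9.8 kcal/mol, is higher than that on the substituted carbon at nitrogen path, 8.2 kcal/mol. On the size of the separation, the blind forecast of 2.5 kcal/mol for the gap by which the substituted carbon at nitrogen path would lie below the other, both barriers taken in electronic energy above the separated molecules at ωB97M-V/def2-TZVP//B3LYP-D3(BJ)/def2-SVP in the gas phase, came out 0.9 kcal/mol too large, which counts as a hit.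

How do the two paths stand in the calculation? The substituted carbon at nitrogen path is favoured over the substituted carbon at carbon path, of the paths computed. In figures, the barrier in electronic energy above the separated molecules at ωB97M-V/def2-TZVP//B3LYP-D3(BJ)/def2-SVP in the gas phase of the substituted carbon at nitrogen path lies 1.6 kcal/mol below that of the substituted carbon at carbon path.

The transition states come next. At each of them the reacting atoms form a ring of five atoms. By bond order is meant the Wiberg bond order in the IAO basis, at B3LYP-D3(BJ)/def2-SVP. Take the substituted carbon at nitrogen path first: C8-C6 has made 28% of its change in bond order at the transition state of the substituted carbon at nitrogen path, and N5-C3 has made 20% of its change in bond order. Turning to the substituted carbon at carbon path, C8-C3 has made 27% of its change in bond order at the transition state of the substituted carbon at carbon path, and N5-C6 has made 24% of its change in bond order. At the transition state of the substituted carbon at carbon path, C8-C3 and N5-C6 are about equally far along.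

How far has each path come overall on the way to its product? The mean share of their change in bond order that the two forming bonds have made at the transition state of the substituted carbon at carbon path, 25%, and that at the transition state of the substituted carbon at nitrogen path, 24%, are about the same. The transition state is early in both paths.

How evenly do the two new bonds progress on each path? The synchronicity at the transition state of the substituted carbon at carbon path, 0.95, is larger than that at the transition state of the substituted carbon at nitrogen path, 0.85.

What do the two rings come to once they are closed? The reaction energy in electronic energy between the separate, relaxed molecules of the two sides at ωB97M-V/def2-TZVP//B3LYP-D3(BJ)/def2-SVP in the gas phase on the substituted carbon at carbon path, -66.4 kcal/mol, is higher than that on the substituted carbon at nitrogen path, -68.6 kcal/mol.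

One further pair of barriers comes from the level that supplied the geometries. The barrier in electronic energy above the separated molecules at B3LYP-D3(BJ)/def2-SVP in the gas phase on the substituted carbon at nitrogen path, 4.6 kcal/mol, is lower than that on the substituted carbon at carbon path, 6.8 kcal/mol.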